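Start with the groups at the reacting atoms in `COC[C:4]#[N+:6][S-:8].CS(=O)(=O)[C:9]#[N:5]>>COC[c:4]1[n:6][s:8][c:9](S(C)(=O)=O)[n:5]1`: you find a methoxymethyl group on C4 and a methylsulfonyl group on C9.

As drawn, from left to right, this step is a 1,3-dipolar cycloaddition of a nitrile sulfide to a cyano group.

What is each molecule? The one on the left, `COC[C:4]#[N+:6][S-:8]`, is the nitrile sulfide: C4 is triple-bonded to N6, N6 carries a formal plus charge, and S8 at the end of the chain carries a formal minus charge. Its partner, `CS(=O)(=O)[C:9]#[N:5]`, holds the cyano group: C9 is triple-bonded to N5, and the sulfur of the methylsulfonyl group is bonded directly to C9. And on the right? You see one neutral molecule, `COC[c:4]1[n:6][s:8][c:9](S(C)(=O)=O)[n:5]1`, with a five-membered ring of two carbons, two nitrogens and one sulfur. Which bonds are new? Two bonds form: C4-N5 joins the nitrile sulfide's carbon to the cyano nitrogen, and S8-C9 joins its sulfur to the cyano carbon. Which bonds are gone? None breaks outright: C4-N6 and N5-C9, each a triple bond on the left side, are ring bonds on the right side. Trace the ring once: C4, N6, S8, C9, N5, then back to C4. The formal charges on N6 and S8 are absent from the product as drawn.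

Both levels are run on one set of geometries, from B3LYP-D3(BJ)/def2-SVP; all energies are electronic energies in the gas phase; each reaction energy is taken between the separate, relaxed molecules of the two sides.

The reaction energy of this step is -55.2 kcal/mol at B3LYP/def2-SVP, -62.8 kcal/mol at B3LYP-D3(BJ)/def2-SVP: a shift of -7.6 kcal/mol.

Among the 68 steps counted for this class, the median shift is -7.0 kcal/mol, with eight of ten between -7.9 kcal/mol and -5.9 kcal/mol; this step is not among those counted; it lies inside that span.

For a further step in this class, the reaction energy at B3LYP-D3(BJ)/def2-SVP is estimated as the one at B3LYP/def2-SVP less 7.0 kcal/mol, with a margin of 1.1 kcal/mol, as far as that span reaches from the median; the margin tells how well the one level can stand in for the other in this class, not how accurate either is.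

On this step: -55.2 kcal/mol less 7.0 kcal/mol gives -62.2 kcal/mol; at B3LYP-D3(BJ)/def2-SVP the calculation gives -62.8 kcal/mol, 0.6 kcal/mol away, inside the margin; taken over unchanged, the value at B3LYP/def2-SVP would lie 7.6 kcal/mol from the one at B3LYP-D3(BJ)/def2-SVP.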